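`COc1ccccc1[C:9]1([C:2](=O)[N:4]=[N+:5]=[N-:1])CC1`

Which bonds have to be made and broken, and between which of the labelled atoms C9, C2, N4, N5 and N1? Read them off the reaction as drawn: `COc1ccccc1[C:9]1([C:2](=O)[N:4]=[N+:5]=[N-:1])CC1>>COc1ccccc1[C:9]1([N:4]=[C:2]=O)CC1.[N:5]#[N:1]`. The step drawn here, read from left to right, is a Curtius rearrangement.

Start on the left. The one reactant is an acyl azide, `COc1ccccc1[C:9]1([C:2](=O)[N:4]=[N+:5]=[N-:1])CC1`. C9 is a carbon of a three-membered ring, and its two partners in that ring are methylene groups. What else does C9 carry? It bears a benzene ring and the carbonyl carbon C2, and it has no hydrogen. The benzene ring has a methoxy group on the position next to the ring carbon joined to C9. C2 bears its carbonyl oxygen and N4. From N4 runs the azide chain of N4, N5 and N1, with a formal positive charge on N5 and a formal negative charge on N1.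

Now the changes. How many bonds are made and how many broken? One forms and two break. C9-C2 breaks, and C9-N4 is the new bond. N4-N5 breaks as well, which cuts N5 and N1 off from the rest of the molecule. C2-N4 rises to a double bond, and N5-N1 rises to a triple bond.

What do you have on the right? Two molecules, and neither carries a formal charge: dinitrogen, `N#N`, and the isocyanate `COc1ccccc1[C:9]1([N:4]=[C:2]=O)CC1`, in which the three-membered ring now bears N4 at C9.

Counted from the reactant at its lowest located minimum: electronic energies, gas phase, geometries from B3LYP-D3(BJ)/def2-SVP throughout. The barrier of this step: 39.9 kcal/mol at B3LYP-D3(BJ)/def2-SVP; 34.2 kcal/mol at B3LYP-D3(BJ)/def2-TZVP; the move, -5.7 kcal/mol. In its class, 203 steps computed alike, the same change comes to -5.7 kcal/mol in the median and to between -6.8 kcal/mol and -5.2 kcal/mol in eight of ten: this step lies inside that span. What to allow for on a next step of this class computed alike: 1.1 kcal/mol around the barrier at B3LYP-D3(BJ)/def2-SVP with the class's median added, as in eight of ten or more of these steps. On this step itself 39.9 kcal/mol with the median added gives 34.2 kcal/mol, 0.0 kcal/mol from the 34.2 kcal/mol at B3LYP-D3(BJ)/def2-TZVP: within that allowance.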